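What the forecaster could see: the two structures, the bonds that change, the level, the medium and what was asked. What it could not see: any number from the calculation. So I start where it started, with the drawing:

`c1ccc(Oc2ccc[c:4]([N:6]=[N+:2]=[N-:9])[n:7]2)cc1>>c1ccc(Oc2ccc[c:4]3[n:6][n:2][n:9][n:7]23)cc1`

As drawn, from left to right, this step is an azide-tetrazole ring closure.

Reading the left side, the chain N6, N2, N9 hangs on C4, and C4 sits right next to the ring nitrogen N7. On the other side of N7, the neighbouring ring carbon carries the phenoxy group through its oxygen. Reading the right side, N9 is now joined to N7. The bond that forms is N7-N9, and no bond is drawn as breaking. The product has a five-membered ring fused to the six-membered ring.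

The forecaster reasoned that N7 would commit its lone pair to the new bond. It expected the azide chain to turn so that N9 would lie on the side of N7. The forecaster thought that the bend at N2 would cost energy and would dominate the barrier. It also expected the oxygen to feed electron density onto N7 and to trim the barrier a little. The forecaster guessed its barrier from the cost of that bend, less the trim from the oxygen. It expected the forming N7-N9 bond to be well past van der Waals contact yet far longer than the finished bond. The chain should be noticeably bent by then. The forecaster concluded that a partly bent chain and a partly made bond would give a central transition state.

Now the calculation, starting with the energy. Unless something else is named, an energy here is an electronic energy at ωB97X-D/def2-TZVP on geometries from B3LYP-D3(BJ)/def2-SVP in the gas phase, and a barrier is counted from the reactant at its lowest located minimum. The path has a single stage. How high is the climb to the saddle point? With the saddle point and the minima on both sides kept as optimised at B3LYP-D3(BJ)/def2-SVP, the barrier in electronic energy above the reactant at its lowest located minimum in the gas phase comes to 23.7 kcal/mol at B3LYP-D3(BJ)/def2-SVP, 21.7 kcal/mol at B3LYP/6-31G(d), 23.2 kcal/mol at B3LYP-D3(BJ)/def2-TZVP, 22.5 kcal/mol at PBE0-D3(BJ)/def2-TZVP and 24.4 kcal/mol at ωB97X-D/def2-TZVP. The blind forecast of 19.0 kcal/mol for the barrier in electronic energy above the reactant at its lowest located minimum at ωB97X-D/def2-TZVP//B3LYP-D3(BJ)/def2-SVP in the gas phase lies 5.4 kcal/mol under the calculated value.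

What does the medium do to that climb? Going from the gas phase to the SMD (solvation model based on density) continuum model of acetonitrile at B3LYP-D3(BJ)/def2-SVP, in electronic energy, lowers the barrier, counted from the reactant at its lowest located minimum, by 2.7 kcal/mol. Then, going from the gas phase to the SMD (solvation model based on density) continuum model of toluene at B3LYP-D3(BJ)/def2-SVP, in electronic energy, lowers the barrier, counted from the reactant at its lowest located minimum, by 1.6 kcal/mol. The two ends of the step still need comparing. Across the step, the calculation has a reaction energy in electronic energy between the separate, relaxed molecules of the two sides at ωB97X-D/def2-TZVP//B3LYP-D3(BJ)/def2-SVP in the gas phase that comes to 3.4 kcal/mol.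

Next, the geometry: how far apart are N7 and N9 at the top? For scale, the path finishes with N7-N9 measuring 1.36 Å at the product end of the path. At the saddle point, the optimised structure has N7-N9 measuring 1.89 Å at the transition state. The forecast of 2.05 Å for N7-N9 is 0.16 Å longer than the calculated value.

And the electrons on the two atoms that join? The charges are IAO charges and the bond orders are of Wiberg's kind, in the IAO basis, at B3LYP-D3(BJ)/def2-SVP. For the ring nitrogen, the pair of values is -0.36 e on N7 at the reactant end of the path and -0.20 e on N7 at the transition state. For the end of the chain, the pair is -0.13 e on N9 at the reactant end of the path and -0.08 e on N9 at the transition state.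

How far have the changing bonds come at the saddle point? The computed structure carries N7-N9 with a bond order of 0.51, C4-N6 with a bond order of 1.21 and N2-N9 with a bond order of 2.03. N7-N9 stands at 43% of its change in bond order. As for the look of the saddle point, the blind forecast that the transition state would be central holds: the transition state is central.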